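`CC(=O)[C:6]#[N+:4][O-:9].C[C:1](C)=[CH:3]C=O`

You begin with the ring of five reacting atoms at the saddle point, C6, N4, O9, C1 and C3, in this reaction as drawn: `CC(=O)[C:6]#[N+:4][O-:9].C[C:1](C)=[CH:3]C=O>>CC(=O)[C:6]1=[N:4][O:9][C:1](C)(C)[C@H:3]1C=O`. As drawn, from left to right, this step is a 1,3-dipolar cycloaddition of a nitrile oxide to an alkene.

What are the two molecules in front of you? On the left stands the nitrile oxide, `CC(=O)[C:6]#[N+:4][O-:9]`. Its reacting atoms form a chain: C6 is joined to N4 by a triple bond, and N4 is joined to O9 by a single bond. N4 carries a formal positive charge and O9 a formal negative charge. C6 has one other substituent, an acetyl group. The alkene is `C[C:1](C)=[CH:3]C=O`, an unsaturated aldehyde with a double bond between C1 and C3. What sits at the two ends of that bond? C1 bears two methyl groups, and C3 bears one hydrogen and the aldehyde group, so the two ends are drawn with different substituents.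

Now read the labels across the arrow. Which atoms have new neighbours? Two bonds form. C6-C3 forms, joining the carbon end of the nitrile oxide to the alkene carbon with the hydrogen. O9-C1 forms, joining the oxygen end to the alkene carbon with the two methyl groups. What becomes of the multiple bonds? C6-N4 drops to a double bond. C3-C1 drops to a single bond. The acetyl and aldehyde groups appear unchanged on both sides of the arrow.

And what do you have on the right? The product, `CC(=O)[C:6]1=[N:4][O:9][C:1](C)(C)[C@H:3]1C=O`, is a five-membered ring holding one nitrogen and one oxygen bonded to each other, with no formal charges as drawn. C3 is now a stereocentre, drawn with one definite configuration.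

In this class two molecules meet at the saddle point; level, geometries and harmonic frequencies: B3LYP-D3(BJ)/def2-SVP; ideal gases, 298.15 K, 1 atm each; barriers count from the separated molecules. Added here are the changes in zero-point energy and thermal enthalpy and the entropy term, which is minus the temperature times the change in entropy. A correction of +14.8 kcal/mol leads from 6.3 kcal/mol in electronic energy to 21.1 kcal/mol in free energy. The entropy term alone comes to +14.5 kcal/mol: at the saddle point two molecules move as one unit, and free motion has turned into vibration. 1,460 reactions counted for the class: a median correction of +13.2 kcal/mol, four in five between +11.6 kcal/mol and +14.5 kcal/mol; here it lies over that range. A margin of 1.6 kcal/mol around the electronic barrier plus 13.2 kcal/mol took in at least four in five of these reactions: keep it for a further reaction. 6.3 kcal/mol plus 13.2 kcal/mol makes 19.5 kcal/mol; computed: 21.1 kcal/mol; the gap, 1.6 kcal/mol, lies inside the margin; the margin is the longer of that range's two sides from the median, so a reaction beyond the end nearer the median can still lie inside it.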